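Notes to self on this one. The forecaster could see the two structures, the bonds that change, the level, the medium and what was being asked. It could see no number from the calculation. The step as drawn is `C[N+:8](=[CH2:5])[N-:4]C(=O)C(F)(F)F.c1cncc([C:6]#[CH:1])c1>>C[N:8]1[CH2:5][C:6](c2cccnc2)=[CH:1][N:4]1C(=O)C(F)(F)F`. The step drawn here, read from left to right, is a 1,3-dipolar cycloaddition of an azomethine imine to an alkyne. Partner A is `[CH2:5]=[N+:8](C)[N-:4]C(=O)C(F)(F)F`, which bears N4, C5 and N8, and partner B is `[CH:1]#[C:6]c1cccnc1`, which bears C1 and C6.

Reading the drawing: N8 carries a methyl group and sits between the methylene carbon C5 and N4. N4 carries the trifluoroacetyl group. C6 carries the pyridine ring, and C1 is the terminal carbon of the alkyne. C5-C6 and N4-C1 form, C5-N8 drops to a single bond, and C6-C1 goes from triple to double as drawn. The product has a five-membered ring.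

Barrier first. The forecaster reasoned that the trifluoroacetyl group would pull density from N4 and lower the orbitals of partner A. It thought the pyridine ring should be somewhat electron-withdrawing as well. The forecaster concluded that the pairing would be strongly polarised in neither direction. From that pairing it guessed a value for the barrier.

Then the lengths. The forecaster reasoned, mistakenly, that C5 would be the more nucleophilic end of partner A; in an azomethine imine that end is the terminal nitrogen, here N4. It also reasoned that C5 must attack C6, the carbon that bears the ring. It expected that to push C5-C6 to a longer separation, while N4 should meet the unsubstituted carbon C1. The forecaster concluded that C5-C6 would be the longer forming bond, and it guessed a figure for each.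

Last, the look of the transition state. The forecaster judged that it would be central, since both distances should be far from their final lengths and the alkyne should be only partly bent.

Now the calculation. Unless something else is named, an energy here is an enthalpy at M06-2X/def2-TZVP on geometries from B3LYP-D3(BJ)/def2-SVP in the gas phase and a barrier is counted from the separated molecules. Looking at the frontier orbitals of the two partners, the gap from the HOMO of partner A to the LUMO of partner B at B3LYP-D3(BJ)/def2-SVP, 5.5 eV, is larger than the gap from the HOMO of partner B to the LUMO of partner A at B3LYP-D3(BJ)/def2-SVP, 4.7 eV. Splitting the climb into distortion and interaction, the 15.7 kcal/mol of electronic energy to distort partner A, the 11.1 kcal/mol of electronic energy to distort partner B and the electronic interaction energy of -19.4 kcal/mol between them add up to the barrier of 7.4 kcal/mol in electronic energy above the separated molecules at B3LYP-D3(BJ)/def2-SVP in the gas phase. For the step as a whole the calculation gives a 13.5 kcal/mol barrier at M06-2X/def2-TZVP//B3LYP-D3(BJ)/def2-SVP in the gas phase, in enthalpy, above the separated molecules, and the blind forecast of 14.0 kcal/mol for the barrier in enthalpy above the separated molecules at M06-2X/def2-TZVP//B3LYP-D3(BJ)/def2-SVP in the gas phase lies 0.5 kcal/mol over the calculated value and counts as a hit. Across the full step there is a reaction energy of -52.6 kcal/mol at M06-2X/def2-TZVP//B3LYP-D3(BJ)/def2-SVP in the gas phase, in enthalpy, between the separate, relaxed molecules of the two sides.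

On to the geometry of the saddle point, which has a single imaginary frequency of 379i cm-1. For the carbon-carbon bond being made, the optimised structure has C5-C6 at 2.19 Å at the transition state, and the forecast of 2.30 Å for C5-C6 is 0.11 Å longer than the calculated value and counts as a hit. For the nitrogen-carbon bond, the same structure has N4-C1 at 2.27 Å, and the forecast of 2.20 Å for N4-C1 is 0.07 Å shorter than the calculated value and counts as a hit. The guess that C5-C6 would be the longer forming bond does not hold, though: at the transition state it is the shorter of the two. For comparison, the ring in the product has C5-C6 at 1.52 Å at the product end of the path and N4-C1 at 1.40 Å.

Next, the electrons. By bond order is meant the Wiberg bond order in the IAO basis, by charge the IAO charge, at B3LYP-D3(BJ)/def2-SVP. The new bonds stand at a C5-C6 bond order of 0.33 at the transition state and an N4-C1 bond order of 0.26. The old bonds of the two partners stand at a C5-N8 bond order of 1.41 and a C6-C1 bond order of 2.46. As for charge flow, partner A has given up 0.03 e of charge at the transition state, and partner B has taken up 0.03 e of charge at the transition state.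

How far along the path is this point? C5-C6 has covered 33% of the way to its product bond order at the transition state, and N4-C1 has covered 24% of the way to its product bond order. On average the two forming bonds stand at 29% of their change in bond order. The blind forecast that the transition state would be central does not hold: the transition state is early.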